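`C1(=O)C2C(=C(Cl)C([C@@]1(OC(C)=O)C)=O)C=C(N(C[CH:5]=[CH2:9])C=2)/C=C/C(C)=C/[C@H](CC)C.C1CCCC([C:3]#[N+:6][O-:4])C1`

The bonds to be made are C9-C3 and C5-O4, in the reaction `C1(=O)C2C(=C(Cl)C([C@@]1(OC(C)=O)C)=O)C=C(N(C[CH:5]=[CH2:9])C=2)/C=C/C(C)=C/[C@H](CC)C.C1CCCC([C:3]#[N+:6][O-:4])C1>>[C:3]1(C2CCCCC2)=[N:6][O:4][C@@H:5]([CH2:9]1)CN1C(=CC2=C(Cl)C([C@@](C(C2=C1)=O)(OC(=O)C)C)=O)/C=C/C(=C/[C@H](CC)C)C`. Nothing has to break outright: C9-C5 turns into a single bond and C3-N6 drops to a double bond. As drawn, the step is a cycloaddition of a nitrile oxide to a terminal alkene. C9 is the terminal methylene carbon of the allyl group. Its neighbour C5 bears one hydrogen and the methylene group that links the alkene to the ring nitrogen. C3 carries the cyclohexyl ring and is triply bonded to N6, which bears a formal positive charge, and O4 bears the formal negative charge. The chlorine, the acetoxy group and the unsaturated side chain sit on the bicyclic core, separated from C5 by the ring nitrogen and the methylene group. The product holds a new five-membered ring with a cyclohexyl substituent. How far apart are the atoms of each new bond at the saddle point? Which new bond has come further there, and how much order remains in the bonds present in the reactants? What is the barrier?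

The transition state has C9-C3 of length 2.13 Å and C5-O4 at 2.25 Å in the transition state. The product side has C9-C3 of length 1.51 Å in the path's last minimum and a C5-O4 distance of 1.44 Å in the path's last minimum. GFN2-xTB provided charges and Wiberg bond orders. The new bonds in the transition state show a bond order of 0.29 for C9-C3 in the transition state and a bond order of 0.21 for C5-O4. The bonds inherited from the two partners show a bond order of 1.66 for C9-C5, a bond order of 2.11 for C3-N6 and a bond order of 1.35 for N6-O4. For the energies, the zero is the isolated molecules, in gas-phase electronic energy. OrbMol v2 (a neural network potential) provided the structures and energies. The potential was trained to match ωB97M-V with def2-TZVPD. A small network taught on like steps at the potential's target DFT level corrected geometries and energies alike. The computation shows a 4.6 kcal/mol barrier. For the step as a whole there is a reaction energy of -53.2 kcal/mol between the separated, relaxed molecules of the two sides. The barrier comes from one initial conformer.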